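Take only what the drawings show. In `C[SiH:3](C)[O:5]/[CH:2]=[CH:8]\[CH:6]=[N:4]\C(F)F` and `C[SiH:3](C)[O:5]/[CH:2]=[CH:8]\[CH:6]=[N:4]\C1CC1` a dimethylsilyl group sits on O5, and O5 heads a chain through C2, C8 and C6 that ends at N4. The one thing that differs stands on N4: a difluoromethyl group in one member, a cyclopropyl group in the other. The products, `C[SiH:3](C)[N:4](/[CH:6]=[CH:8]\[CH:2]=[O:5])C(F)F` and `C[SiH:3](C)[N:4](/[CH:6]=[CH:8]\[CH:2]=[O:5])C1CC1`, carry the silyl group on N4 and a carbonyl at C2. N4-Si3 forms and O5-Si3 breaks. Along the chain, C6-C8 rises to a double bond, C2-O5 rises to a double bond, N4-C6 drops to a single bond and C8-C2 drops to a single bond. The varied group therefore sits directly on an atom that gains a bond.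

What has to be known is whether that group alters the barrier, and in which direction. From the structures one would expect the barrier to depend mainly on how readily the lone pair of N4 can engage silicon. The forecaster reasoned that a cyclopropyl group would leave this lone pair available. It argued that the two fluorines would draw density away from N4 and make it a poorer partner for silicon. It expected the cyclopropyl member to have the lower barrier, with a definite gap to the difluoromethyl member.

The level is ωB97M-V/def2-TZVP//B3LYP-D3(BJ)/def2-SVP in the gas phase and the energies are given in electronic energy, unless something else is named; a barrier is counted from the reactant at its lowest located minimum. On the order of the two members, the blind forecast that the cyclopropyl member would have the lower barrier does not hold: the barrier in electronic energy above the reactant at its lowest located minimum at ωB97M-V/def2-TZVP//B3LYP-D3(BJ)/def2-SVP in the gas phase for the difluoromethyl member, 6.1 kcal/mol, is lower than that for the cyclopropyl member, 8.0 kcal/mol. The blind forecast of 4.0 kcal/mol for the gap by which the cyclopropyl member would lie below the other, both barriers taken in electronic energy above the reactant at its lowest located minimum at ωB97M-V/def2-TZVP//B3LYP-D3(BJ)/def2-SVP in the gas phase, came out 5.9 kcal/mol too large.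

A sceptic still wants the plain difference between the two members, stated once and on its own. The barrier in electronic energy above the reactant at its lowest located minimum at ωB97M-V/def2-TZVP//B3LYP-D3(BJ)/def2-SVP in the gas phase of the difluoromethyl member lies 1.9 kcal/mol below that of the cyclopropyl member.

What, then, has to be checked at the transition state? The varied group stands on N4. The bond to open with is N4-Si3, and then O5-Si3. One definition comes in here: by bond order is meant the Wiberg bond order in the IAO basis, at B3LYP-D3(BJ)/def2-SVP. The two members are about the same in the N4-Si3 distance, the O5-Si3 distance, the share of its change in bond order that N4-Si3 has made and the share of its change in bond order that O5-Si3 has made, all at the transition state.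

Within each member, which of the two bonds has come further? N4-Si3 is further along than O5-Si3 at the transition state of the cyclopropyl member, and at the transition state of the difluoromethyl member, N4-Si3 is further along than O5-Si3. And where on the path does the saddle point stand? The transition state is central in both members.

Where does the step end, measured from each reactant? The reaction energy in electronic energy between the separate, relaxed molecules of the two sides at ωB97M-V/def2-TZVP//B3LYP-D3(BJ)/def2-SVP in the gas phase for the cyclopropyl member, 2.6 kcal/mol, is higher than that for the difluoromethyl member, 0.3 kcal/mol.

One question remains: how far does the difference in barrier hang on the level of the energies? Now the same two barriers at the level that produced the geometries. The barrier in electronic energy above the reactant at its lowest located minimum at B3LYP-D3(BJ)/def2-SVP in the gas phase for the cyclopropyl member, 6.0 kcal/mol, and that for the difluoromethyl member, 6.1 kcal/mol, are about the same.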